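`[Cl:5][c:3]1nc2c(cc(cc2)OC)cc1[C@H]1CC(c2ccc(C)cc2)=NN1c1sc(C(NC)=O)c(C)n1.[n-:2]1cccc1`

The forecaster's first thought fell on C3, the carbon that bears the chlorine, in this reaction: `[Cl:5][c:3]1nc2c(cc(cc2)OC)cc1[C@H]1CC(c2ccc(C)cc2)=NN1c1sc(C(NC)=O)c(C)n1.[n-:2]1cccc1>>c1(ccc(cc1)C1C[C@@H](N(c2sc(c(n2)C)C(=O)NC)N=1)c1cc2cc(OC)ccc2n[c:3]1-[n:2]1cccc1)C.[Cl-:5]`. In kind, the step is an attack by an anionic nucleophile at a halogen-bearing aromatic carbon.

The forecaster reasoned that the neighbouring ring nitrogen could take up the negative charge of the attack. C3 should then be well activated. The forecaster judged the pyrrolide a delocalised, fairly soft anion that would gain little from bonding. Its nucleophilicity was thought to be modest. The forecaster expected the neighbouring five-membered ring on the stereogenic carbon to obstruct the approach. The incoming ring should sit roughly perpendicular to the quinoline plane at some cost in energy. A bare anion should also be strongly held by the substrate through ion-dipole contacts. The forecaster argued that part of this binding would be given up at the saddle point, and that this loss would raise the barrier. The forecaster concluded on one figure for the free energy barrier by setting these costs against the activation of the ring. For the geometry, the forecaster reasoned that a weak nucleophile would need substantial bond formation at the transition state. C3-N2 should therefore be clearly bonding and longer than the final bond. C3-Cl5 should be stretched beyond its normal length.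

The origin of both geometries and energies is OrbMol v2 (a neural network potential). The zero is the complex of both partners, in gas-phase free energy (298 K, 1 atm, low modes after Grimme). For the attack of the pyrrolide on the substrate, the calculation gives a 13.7 kcal/mol barrier. The blind guess of 15.0 kcal/mol for the barrier turned out 1.3 kcal/mol too high. The balance of the step as drawn is a reaction energy of -30.0 kcal/mol from one end of the path to the other, the products lying together as one complex. One arrangement and conformer of the partners was followed, and a lower one may exist.

Between the reactant and the product, C3-N2 forms and C3-Cl5 breaks. Wiberg bond orders and charges are from GFN2-xTB. The optimised product has C3-N2 at 1.42 Å at the end of the path. The saddle point shows C3-N2 at 1.93 Å in the transition structure, with a C3-N2 bond order of 0.45. The guess of 1.80 Å for C3-N2 turned out 0.13 Å too short. The optimised reactant has C3-Cl5 of length 1.75 Å at the path's reactant end. The transition state has a C3-Cl5 separation of 1.82 Å in the transition state and a C3-Cl5 bond order of 0.86. The guess of 2.10 Å for C3-Cl5 lay 0.28 Å too long. The potential aims to copy ωB97M-V/def2-TZVPD. To agree with DFT on like steps, the energy of the saddle point was lowered by three tenths of a kcal/mol.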